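Take the structures as drawn, `[N-:9]=[N+:5]=[O:1].COB(OC)[CH:3]=[CH2:4]>>COB(OC)[C@@H:3]1[O:1][N:5]=[N:9][CH2:4]1`, and ask which groups sit on the reacting atoms. What do you find on the alkene? C3 carries one hydrogen and the boron with its two methoxy groups, while C4 is a plain methylene end. What about the other partner? N9, N5 and O1 make up a chain of three atoms, and none of them carries a further group. O1-C3 and N9-C4 are the two bonds that form, so a ring of five atoms closes. The step drawn here, read from left to right, is a 1,3-dipolar cycloaddition of nitrous oxide to an alkene.

From these structures the forecaster thought nitrous oxide a sluggish partner. It expected the frontier orbitals of that molecule to lie low. The forecaster reasoned that bending the linear molecule should cost a good deal of energy. It also expected the boronic ester group to do little to help, because its empty boron orbital should withdraw density from the alkene. The forecaster argued that trading pi bonds for two new sigma bonds should be favorable. It expected the weak nitrogen-oxygen and nitrogen-nitrogen framework of the ring to hold that gain down.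

How high is the barrier, then? The setting, unless another is named: electronic energy, ωB97M-V/def2-TZVP//B3LYP-D3(BJ)/def2-SVP, the gas phase, with a barrier measured from the separated molecules. The calculation gives a barrier of 25.9 kcal/mol at ωB97M-V/def2-TZVP//B3LYP-D3(BJ)/def2-SVP in the gas phase, in electronic energy, above the separated molecules. The blind forecast of 30.0 kcal/mol for the barrier in electronic energy above the separated molecules at ωB97M-V/def2-TZVP//B3LYP-D3(BJ)/def2-SVP in the gas phase came out 4.1 kcal/mol too high.

Now walk through the kinds of energy. Switch on the zero-point term and you arrive at a barrier of 27.0 kcal/mol at ωB97M-V/def2-TZVP//B3LYP-D3(BJ)/def2-SVP in the gas phase, in electronic energy with zero-point energy, above the separated molecules. The enthalpy of activation is the difference in enthalpy between the saddle point and the separated molecules, which adds the thermal energy of motion and a pressure-volume term to the electronic and zero-point energies. The barrier, counted from the separated molecules, moves by 0.3 kcal/mol when enthalpy takes the place of electronic energy at B3LYP-D3(BJ)/def2-SVP in the gas phase: the two values count as about the same. What about free energy? There the saddle point stands at a barrier of 38.0 kcal/mol at ωB97M-V/def2-TZVP//B3LYP-D3(BJ)/def2-SVP in the gas phase, in free energy (harmonic, 1 atm), above the separated molecules. The treatment of the low modes is the next choice, and it yields a barrier of 38.4 kcal/mol at ωB97M-V/def2-TZVP//B3LYP-D3(BJ)/def2-SVP in the gas phase, in free energy (low modes after Grimme, 1 atm), above the separated molecules. And the standard state? A change of standard state brings a barrier of 36.1 kcal/mol at ωB97M-V/def2-TZVP//B3LYP-D3(BJ)/def2-SVP in the gas phase, in free energy (harmonic, 1 M), above the separated molecules. The same change, applied to the other treatment of the low modes, brings a barrier of 36.5 kcal/mol at ωB97M-V/def2-TZVP//B3LYP-D3(BJ)/def2-SVP in the gas phase, in free energy (low modes after Grimme, 1 M), above the separated molecules.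

Where does the step lead? The path shows a -1.0 kcal/mol reaction energy at B3LYP-D3(BJ)/def2-SVP in the gas phase, in electronic energy, between the minima at the two ends of the path. The path also has a -6.0 kcal/mol reaction energy at ωB97M-V/def2-TZVP//B3LYP-D3(BJ)/def2-SVP in the gas phase, in electronic energy, between the minima at the two ends of the path. The step has a -10.1 kcal/mol reaction energy at ωB97M-V/def2-TZVP//B3LYP-D3(BJ)/def2-SVP in the gas phase, in electronic energy, between the separate, relaxed molecules of the two sides. As for the reaction energy, the blind forecast of -13.0 kcal/mol for the reaction energy in electronic energy between the separate, relaxed molecules of the two sides at ωB97M-V/def2-TZVP//B3LYP-D3(BJ)/def2-SVP in the gas phase came out 2.9 kcal/mol too low.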